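I start with what is drawn: `CO/[C:6]([C:2](C(F)(F)F)=[O:8])=[C:3](\C)[O:9][C:4](C)=O>>CO/[C:6](=[C:2](\C(F)(F)F)[O:8][C:4](C)=O)[C:3](C)=[O:9]`.

On the left, C2 carries the trifluoromethyl group and a double bond to O8. C6, next to it, carries the methoxy group and a double bond to C3. C3 carries a methyl group and O9. O9 carries the acetyl group, and C4 is the carbonyl carbon of that acetyl group. I count the atoms between the two oxygens: C2, C6, C3, three carbons in a chain. Each oxygen hangs on one end of that chain. On the right, the acetyl group sits on O8. C3 keeps its methyl group and now has a double bond to O9. C2 keeps the trifluoromethyl group, and C6 keeps the methoxy group.

Now the bonds, one by one. O8-C4 forms. O9-C4 breaks. C2-C6 rises to a double bond. C3-O9 rises to a double bond. O8-C2 drops to a single bond. C6-C3 drops to a single bond. I make that one bond formed, one bond broken and four bonds changing order. The methoxy group and the trifluoromethyl group stay outside this list.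

As drawn, from left to right, this step is a 1,5-shift of an acyl group between the two oxygens of an enol ester of a 1,3-dicarbonyl compound.

What can be worked out from the structures alone? I take the reasoning of a forecaster who saw them and no number. The forecaster pictured C4 partly bonded to both oxygens at the transition state. The forecaster reasoned that a cyclic acyl shift over a conjugated skeleton should run in a single concerted event. No tetrahedral intermediate was expected to survive as a minimum. The forecaster expected the forming and breaking bonds to be equally advanced at the transition state. C4 should then sit near the midpoint between the two oxygens, in a central transition state. The forecaster thought the trifluoromethyl group would leave O8 a poor nucleophile. That should raise the cost of forming the bond from O8 to C4. The constrained geometry of the shift should add to that cost. The forecaster argued against a low barrier.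

Now I walk the path from the reactant end. Unless something else is named, an energy here is an electronic energy at B3LYP-D3(BJ)/def2-SVP in the gas phase, and a barrier is counted from the minimum at the reactant end of the path. By bond order is meant the Wiberg bond order in the IAO basis, by charge the IAO charge. I pick my two yardsticks: O8-C4 and O9-C4. Both reach C4, and I keep length and bond order side by side for each.

Where do the atoms stand on the way up? I check the distance from C4 to each oxygen. At 24% of the stretch of the path in which the bonds change the electronic energy at B3LYP-D3(BJ)/def2-SVP in the gas phase is 7.0 kcal/mol above the minimum at the reactant end of the path, with O8-C4 at 2.15 Å (bond order 0.11), O9-C4 at 1.46 Å (0.83).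

Next I go to the saddle point. Where on the path does it lie? The transition state comes at 50% of the stretch of the path in which the bonds change. What do the two bonds at C4 look like up there? I read both again. At 50% of the stretch of the path in which the bonds change the electronic energy at B3LYP-D3(BJ)/def2-SVP in the gas phase is 14.8 kcal/mol above the minimum at the reactant end of the path, with O8-C4 at 1.77 Å (bond order 0.44), O9-C4 at 1.78 Å (0.43).

The blind forecast that the transition state would be central holds: judged by how far the bond changes have come, the transition state is central.

I want the height pinned down next. The calculation gives a 14.8 kcal/mol barrier in electronic energy above the minimum at the reactant end of the path at B3LYP-D3(BJ)/def2-SVP in the gas phase. A second level gives a 17.2 kcal/mol barrier in electronic energy above the minimum at the reactant end of the path at ωB97M-V/def2-TZVP//B3LYP-D3(BJ)/def2-SVP in the gas phase. For the height, the blind forecast of 24.0 kcal/mol for the barrier in electronic energy above the minimum at the reactant end of the path at B3LYP-D3(BJ)/def2-SVP in the gas phase lies 9.2 kcal/mol over the calculated value.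

Do the two bonds at C4 change together? I take the mark on the path for each of them in turn. O8-C4 is half changed at 53% of the stretch of the path in which the bonds change. O9-C4 is half changed at 47% of that stretch. The blind forecast that the two bonds would change together along the path meets numbers that point both ways: the nearly equal bond orders at the saddle lean for it, while these marks put the breaking of O9-C4 slightly ahead, though not by enough on every measure for a firm call.

How many stages does the path have? The forecast that the path would run in one stage holds: the path has a single stage.

One more point remains, on the far side of the saddle. Again I check C4 against each oxygen. At 98% of the stretch of the path in which the bonds change the electronic energy at B3LYP-D3(BJ)/def2-SVP in the gas phase is 3.5 kcal/mol above the minimum at the reactant end of the path, with O8-C4 at 1.42 Å (bond order 0.89), O9-C4 at 2.42 Å (0.04). At 98% of that stretch the path is not yet at its end: the energy there lies 2.9 kcal/mol above the minimum at the product end of the path. The calculation closes with a reaction energy in electronic energy between the minima at the two ends of the path at B3LYP-D3(BJ)/def2-SVP in the gas phase that comes to 0.6 kcal/mol.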